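The bonds to be made and broken carry their atom labels in `[CH3:8][OH:1].CC(=O)OC[C:5](C(F)(F)F)=[O:3]>>[CH2:8]=[O:1].CC(=O)OC[C@@H:5](C(F)(F)F)[OH:3]`. The step drawn here, read from left to right, is an uncatalysed transfer of two hydrogens from an alcohol to a carbonyl group. The alcohol is methanol, and the carbonyl partner is a trifluoromethyl ketone. H8 passes from C8 to C5: H8-C8 breaks and H8-C5 forms. H1 passes from O1 to O3: O1-H1 breaks and H1-O3 forms. C8-O1 rises to a double bond, and methanol leaves as formaldehyde. C5-O3 drops to a single bond, and the ketone ends as an alcohol. In methanol, C8 carries two further hydrogens beside H8. In the ketone, C5 carries the trifluoromethyl group and a methylene group, and the oxygen on that methylene group is tied to an acetyl group as an acetate ester. In the product, C5 has four different groups on it: the former H8, O3 with the former H1, the trifluoromethyl group and that methylene group. The drawing gives C5 one definite configuration. Every barrier here is an electronic energy at B3LYP-D3(BJ)/def2-SVP; every barrier is taken from the separated molecules; the geometries are those optimised in the gas phase, and a solvent model enters by single-point energies on them. The barrier of this step is 15.7 kcal/mol in the gas phase, 17.8 kcal/mol in a conductor-like polarizable continuum model of toluene, and the shift is +2.1 kcal/mol. In the class as counted, 249 steps, eight of ten shifts lie from +1.0 kcal/mol to +1.7 kcal/mol, around a median of +1.4 kcal/mol; this step, itself counted, lies above that span. When a further step of the class is taken up, add 1.4 kcal/mol to its barrier in the gas phase to estimate the one in the conductor-like model of toluene, in most cases within 0.4 kcal/mol (so far does the span reach from its median); what the margin covers is the shift's spread among the counted steps, not a model's error. Taking this step as the case, 15.7 kcal/mol plus 1.4 kcal/mol is 17.1 kcal/mol, beside 17.8 kcal/mol computed in the conductor-like model of toluene; the two lie 0.7 kcal/mol apart, outside the margin; had nothing been added, 2.1 kcal/mol would lie between the two.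

How often such an estimate holds was counted on some computed cases of the class; for further cases it may hold less often.

B3LYP-D3(BJ)/def2-SVP puts this step's gas-phase barrier too low: on the same geometries ωB97M-V/def2-TZVP gives 25.4 kcal/mol.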